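What has to happen to which bond? Reading the reaction `[OH:3][CH3:2].[H]/N=N/[C:6]#[CH:1]>>[O:3]=[CH2:2].[H]/N=N/[CH:6]=[CH2:1]` by its labels, C2-H2 breaks and O3-H3 breaks in the alcohol `[CH3:2][OH:3]`, while on the alkyne carbons of `[H]/N=N/[C:6]#[CH:1]` the bond H2-C6 forms and the bond H3-C1 forms. Two bonds break and two bonds form. In the drawn structures C2-O3 rises to a double bond, which leaves `[CH2:2]=[O:3]`, and the triple bond C6-C1 becomes the double bond of `[H]/N=N/[CH:6]=[CH2:1]`. The two hydrogen atoms leave neighbouring atoms of one molecule and arrive on neighbouring atoms of the other. At the saddle point the reacting atoms form a ring of six atoms: C2, O3, H3, C1, C6 and H2.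

A sceptic asks at once where that saddle point comes from. It was optimised at B3LYP-D3(BJ)/def2-SVP in the gas phase, and so were the minima on both sides; every other level named below is a single point on those geometries. Before any energy is read, its convention must be fixed: what follows is electronic energy at B3LYP-D3(BJ)/def2-SVP in the gas phase wherever nothing else is named, with each barrier counted from the separated molecules.

Now the questions. How much does the barrier of this step move when the level changes, and in which direction? What has to be known is the shift for each of the other levels. Take away the dispersion term and keep the basis set: set against B3LYP-D3(BJ)/def2-SVP, B3LYP/def2-SVP//B3LYP-D3(BJ)/def2-SVP raises the barrier, counted from the separated molecules, by 3.7 kcal/mol, both in electronic energy in the gas phase. Then change to the remaining level: set against B3LYP-D3(BJ)/def2-SVP, M06-2X/def2-TZVP//B3LYP-D3(BJ)/def2-SVP raises the barrier, counted from the separated molecules, by 11.8 kcal/mol, both in electronic energy in the gas phase.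

A shift says nothing until it is known what it is a shift of. How high is the climb itself at each level? In the same order of levels, the barrier in electronic energy above the separated molecules in the gas phase, always with the saddle point and the minima on both sides as optimised at B3LYP-D3(BJ)/def2-SVP, comes to 18.3 kcal/mol at B3LYP-D3(BJ)/def2-SVP, 22.0 kcal/mol at B3LYP/def2-SVP and 30.1 kcal/mol at M06-2X/def2-TZVP.

One question remains: what does the step give back once the two hydrogen atoms have arrived? At the geometry's own level the calculation finds a reaction energy of -34.4 kcal/mol in electronic energy between the separate, relaxed molecules of the two sides at B3LYP-D3(BJ)/def2-SVP in the gas phase. The next level yields a reaction energy of -33.8 kcal/mol in electronic energy between the separate, relaxed molecules of the two sides at B3LYP/def2-SVP//B3LYP-D3(BJ)/def2-SVP in the gas phase. For the remaining level the answer is a reaction energy of -29.2 kcal/mol in electronic energy between the separate, relaxed molecules of the two sides at M06-2X/def2-TZVP//B3LYP-D3(BJ)/def2-SVP in the gas phase.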